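`O=C(c1cc[c:2]([C:5](=O)[N:3]=[N+:7]=[N-:8])cc1)C(F)(F)F`

Keep three bonds in view, C2-N3, C2-C5 and N3-N7, while you read the step: `O=C(c1cc[c:2]([C:5](=O)[N:3]=[N+:7]=[N-:8])cc1)C(F)(F)F>>[N:8]#[N:7].O=C(c1cc[c:2]([N:3]=[C:5]=O)cc1)C(F)(F)F`. As drawn, from left to right, this step is a Curtius rearrangement.

What do you have on the left? One molecule, an acyl azide. Its benzene ring carries two groups in para positions: at C2 stands the carbonyl carbon C5 of the acyl azide, and at the opposite ring carbon stands a trifluoroacetyl group, a ketone carbonyl bonded to a carbon with three fluorines. C5 has a double bond to its oxygen and single bonds to C2 and N3. N3 heads a chain of three nitrogens, N3, N7 and N8, drawn with a positive charge on N7 and a negative charge on N8.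

And on the right? You have two molecules. One is dinitrogen, made of N7 and N8, and you see N7-N8 drawn as a triple bond where the azide has a double bond. The other is an aryl isocyanate: the para trifluoroacetyl ring again, now with N3 on C2, and with C5 carrying double bonds to N3 and to its oxygen.

Which bonds differ between the two sides? C2-N3 forms, a new bond from the ring carbon to nitrogen. C2-C5 breaks, and the ring carbon C2 passes from C5 to N3. N3-N7 breaks, and that frees the dinitrogen. C5-N3 rises to a double bond.

Each reaction energy is taken between the separate, relaxed molecules of the two sides; both levels are run on one set of geometries, from B3LYP-D3(BJ)/def2-SVP; electronic energies in the gas phase are used throughout. For this step the calculation gives a reaction energy of -46.0 kcal/mol at B3LYP-D3(BJ)/def2-SVP and of -54.7 kcal/mol at ωB97M-V/def2-TZVP, a shift of -8.7 kcal/mol. Within the class, over 224 counted steps, shifts run from -9.6 kcal/mol to -8.6 kcal/mol in eight cases of ten, with a median of -9.1 kcal/mol; among those counted, this step lies inside that span. For a further step of this class, the reaction energy at ωB97M-V/def2-TZVP is estimated as the one at B3LYP-D3(BJ)/def2-SVP less 9.1 kcal/mol, with a margin of 0.5 kcal/mol, that span's farthest reach from its median; it is the shift's spread that the margin measures: how near either level comes to the true value is another matter. Worked on this step, -46.0 kcal/mol less 9.1 kcal/mol makes -55.1 kcal/mol; at ωB97M-V/def2-TZVP the calculation gives -54.7 kcal/mol; the difference, 0.4 kcal/mol, is inside the margin.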